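The isobutyl member starts from `CC(C)C[C:7](=[CH2:4])[CH2:9][S@@+:1](C)[CH2-:6]`, the ethoxy member from `CCO[C:7](=[CH2:4])[CH2:9][S@+:1](C)[CH2-:6]`. In both, S1 carries a formal positive charge and bears a methyl group, the negative methylene carbon C6 and the methylene carbon C9. C9 is joined to C7, and C7 is double-bonded to the terminal methylene carbon C4. The isobutyl reaction is drawn as `CC(C)C[C:7](=[CH2:4])[CH2:9][S@@+:1](C)[CH2-:6]>>CC(C)C[C:7]([CH2:4][CH2:6][S:1]C)=[CH2:9]`. C4-C6 forms and C9-S1 breaks. C7-C9 rises to a double bond and C4-C7 drops to a single bond. The one change is the group on C7, attached through a methylene carbon in the isobutyl member and through oxygen in the ethoxy member. C7 gains and loses no bond as drawn, yet it stands next to C4, which gains a bond, and next to C9, which loses one.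

From these structures the forecaster reasoned that the isobutyl group would behave as a neutral reference on C7. The ethoxy oxygen was expected to push electron density into the C4-C7 double bond and to make C4 electron-rich. The forecaster argued that C6 would deliver electrons into that alkene at C4, and that a donor-substituted alkene would be a worse acceptor. It reasoned that negative charge building on the allyl fragment would be destabilized by the adjacent donor. The oxygen's conjugation with the double bond should also be partly lost at the transition state. The forecaster judged that this electronic penalty would outweigh the smaller size of the ethoxy group. The forecaster concluded that the isobutyl member would have the lower barrier and that a definite gap would separate the two members.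

Unless the sentence names something else, read every energy as electronic energy at ωB97M-V/def2-TZVP on geometries from B3LYP-D3(BJ)/def2-SVP in the gas phase and every barrier as measured from the reactant at its lowest located minimum. On the direction of the difference, the blind forecast that the isobutyl member would have the lower barrier holds: the barrier in electronic energy above the reactant at its lowest located minimum at ωB97M-V/def2-TZVP//B3LYP-D3(BJ)/def2-SVP in the gas phase for the isobutyl member, 6.9 kcal/mol, is lower than that for the ethoxy member, 10.5 kcal/mol. The blind forecast of 1.5 kcal/mol for the gap by which the isobutyl member would lie below the other, both barriers taken in electronic energy above the reactant at its lowest located minimum at ωB97M-V/def2-TZVP//B3LYP-D3(BJ)/def2-SVP in the gas phase, came out 2.1 kcal/mol too small. Going from isobutyl to ethoxy on C7, the barrier in electronic energy above the reactant at its lowest located minimum at ωB97M-V/def2-TZVP//B3LYP-D3(BJ)/def2-SVP in the gas phase of the ethoxy member lies 3.6 kcal/mol above that of the isobutyl member.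

The bond orders are of Wiberg's kind, in the IAO basis, at B3LYP-D3(BJ)/def2-SVP. The transition state is early in both members. C4 stands next to the substituted carbon. At the forming bond, C4-C6 at the transition state of the isobutyl member, 2.87 Å, is longer than that bond at the transition state of the ethoxy member, 2.81 Å. In bond order, the share of its change in bond order that C4-C6 has made at the transition state of the isobutyl member, 14%, and that at the transition state of the ethoxy member, 17%, are about the same. C9 stands on the other side of C7. At the breaking bond, the share of its change in bond order that C9-S1 has made at the transition state of the ethoxy member, 47%, is larger than that at the transition state of the isobutyl member, 39%. Within each member, C9-S1 is further along than C4-C6 at the transition state of the isobutyl member, and C9-S1 is further along than C4-C6 at the transition state of the ethoxy member.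

In the products `[CH2:9]=[C:7]([CH2:4][CH2:6][S:1]C)CC(C)C` and `[CH2:9]=[C:7]([CH2:4][CH2:6][S:1]C)OCC` no formal charge remains, C6 stands between C4 and S1, and the double bond lies at C7-C9. Where the step ends, the reaction energy in electronic energy between the reactant and the product, each at its lowest located minimum at ωB97M-V/def2-TZVP//B3LYP-D3(BJ)/def2-SVP in the gas phase for the ethoxy member, -55.9 kcal/mol, is lower than that for the isobutyl member, -54.2 kcal/mol. The barrier in electronic energy above the reactant at its lowest located minimum at B3LYP-D3(BJ)/def2-SVP in the gas phase for the isobutyl member, 2.0 kcal/mol, is lower than that for the ethoxy member, 4.2 kcal/mol.

Back at the transition state, the distance across the breaking bond remains: C9-S1 at the transition state of the isobutyl member, 2.31 Å, is shorter than that bond at the transition state of the ethoxy member, 2.38 Å. How does the barrier in this pair go with the C9-S1 distance at the transition state?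

In this pair the lower barrier in electronic energy above the reactant at its lowest located minimum at ωB97M-V/def2-TZVP//B3LYP-D3(BJ)/def2-SVP in the gas phase goes with the shorter C9-S1 distance at the transition state.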